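Two bonds have to be made and one broken in this step, `CC(C)([N+](=O)[O-])[C:8]#[CH:7].C[S:3][OH:4]>>CC(C)([N+](=O)[O-])[C:8](=[CH2:7])[S@@:3](C)=[O:4]`: C7-H4 and C8-S3 form, O4-H4 breaks. Look at the left side. C7 and C8 are the two carbons of the triple bond. C7 is the terminal one and carries a hydrogen, and C8 is joined to a carbon that bears two methyl groups and the nitro group. In the partner, S3 carries a methyl group and O4, and O4 carries H4. Where does everything end up? H4 moves from O4 onto C7, so C7 becomes a methylene end. S3 binds C8 and keeps O4, now drawn with a sulfur-oxygen double bond. C7-C8, drawn triple on the left, stands as a double bond on the right. The step drawn here, read from left to right, is a syn addition of a sulfenic acid to an alkyne over five centres, giving the vinyl sulfoxide.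

The saddle point and the minima on both sides were optimised at B3LYP-D3(BJ)/def2-SVP. Every other level you meet here is a single point on those geometries. So two questions stand open. How high is the barrier at each level? And how far does each number stand from the one at the geometry's own level?

Energies are given in electronic energy at B3LYP-D3(BJ)/def2-SVP in the gas phase, unless something else is named, and a barrier is counted from the separated molecules. The saddle point carries a barrier of 2.2 kcal/mol above the separated molecules, in electronic energy at B3LYP-D3(BJ)/def2-SVP in the gas phase. Now take the other levels in the order their names suggest, one functional after another, one basis set after another. The opening single point brings a barrier of 11.7 kcal/mol above the separated molecules, in electronic energy at B3LYP/6-31G(d)//B3LYP-D3(BJ)/def2-SVP in the gas phase. Pair that functional with the basis set of the geometry and you have a barrier of 10.7 kcal/mol above the separated molecules, in electronic energy at B3LYP/def2-SVP//B3LYP-D3(BJ)/def2-SVP in the gas phase. A new functional on a new basis set brings a barrier of 8.9 kcal/mol above the separated molecules, in electronic energy at M06-2X/def2-TZVP//B3LYP-D3(BJ)/def2-SVP in the gas phase. The final functional, on that basis set, brings a barrier of 8.8 kcal/mol above the separated molecules, in electronic energy at ωB97M-V/def2-TZVP//B3LYP-D3(BJ)/def2-SVP in the gas phase.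

What about the two ends of the step? Begin again with the level of the geometry: the step has a -28.5 kcal/mol reaction energy between the separate, relaxed molecules of the two sides, in electronic energy at B3LYP-D3(BJ)/def2-SVP in the gas phase. Then come a -23.5 kcal/mol reaction energy between the separate, relaxed molecules of the two sides, in electronic energy at B3LYP/6-31G(d)//B3LYP-D3(BJ)/def2-SVP in the gas phase and a -19.2 kcal/mol reaction energy between the separate, relaxed molecules of the two sides, in electronic energy at B3LYP/def2-SVP//B3LYP-D3(BJ)/def2-SVP in the gas phase. The remaining two levels bring a -29.6 kcal/mol reaction energy between the separate, relaxed molecules of the two sides, in electronic energy at M06-2X/def2-TZVP//B3LYP-D3(BJ)/def2-SVP in the gas phase and a -32.1 kcal/mol reaction energy between the separate, relaxed molecules of the two sides, in electronic energy at ωB97M-V/def2-TZVP//B3LYP-D3(BJ)/def2-SVP in the gas phase.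

Back to the saddle point, and to the second question, in the order you have just walked through. With B3LYP-D3(BJ)/def2-SVP as the reference, B3LYP/6-31G(d)//B3LYP-D3(BJ)/def2-SVP gives a barrier, counted from the separated molecules, that is 9.5 kcal/mol higher, in electronic energy in the gas phase. What does the dispersion term do at the geometry's own level? At B3LYP-D3(BJ)/def2-SVP, in electronic energy, the D3(BJ) dispersion term lowers the barrier, counted from the separated molecules, by 8.5 kcal/mol. Now the next functional: with B3LYP-D3(BJ)/def2-SVP as the reference, M06-2X/def2-TZVP//B3LYP-D3(BJ)/def2-SVP gives a barrier, counted from the separated molecules, that is 6.7 kcal/mol higher, in electronic energy in the gas phase. And the final one: with B3LYP-D3(BJ)/def2-SVP as the reference, ωB97M-V/def2-TZVP//B3LYP-D3(BJ)/def2-SVP gives a barrier, counted from the separated molecules, that is 6.6 kcal/mol higher, in electronic energy in the gas phase.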